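What barrier does this step have, and what should I allow for on a next step of its class?

Begin with the groups at the reacting atoms in `[CH:4]#[N+:3][CH2-:7].C[C:1]#[C:9]c1cccnc1>>C[C:1]1=[C:9](c2cccnc2)[CH:4]=[N:3][CH2:7]1`. As drawn, from left to right, this step is a 1,3-dipolar cycloaddition of a nitrile ylide to an alkyne.

The dipole `[CH:4]#[N+:3][CH2-:7]` is a chain of three atoms. C4 carries one hydrogen and a triple bond to N3, N3 carries the formal positive charge, and C7 is a methylene end with the formal negative charge. In the alkyne `C[C:1]#[C:9]c1cccnc1`, the triple bond joins C1 and C9. A methyl group sits on C1. A pyridine ring sits on C9, attached through a ring carbon that stands two bonds from the ring nitrogen.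

Two bonds form: C4-C9 and C7-C1. The product `C[C:1]1=[C:9](c2cccnc2)[CH:4]=[N:3][CH2:7]1` has a new five-membered ring and no formal charges. C9-C1 is now a double bond, and the carbon-nitrogen triple bond has become a double bond. C1 bears its methyl group and the new link to C7, while C9 bears the pyridine ring and the new link to C4.

Barriers from the separated molecules, in electronic energy, in the gas phase, on geometries optimised at B3LYP-D3(BJ)/def2-SVP. +2.4 kcal/mol: by so much this step's barrier moves from B3LYP-D3(BJ)/def2-SVP, 9.3 kcal/mol, to ωB97M-V/def2-TZVP, 11.7 kcal/mol. Among the 143 steps of its class computed alike the median move is +2.8 kcal/mol; between +2.2 kcal/mol and +3.5 kcal/mol lie eight of ten: this step lies inside that span. A next step of this class computed alike: its barrier at B3LYP-D3(BJ)/def2-SVP plus the class's median, give or take 0.7 kcal/mol, is what to expect at ωB97M-V/def2-TZVP: it held in eight of ten or more of these steps. Taken as it is, this step's barrier at B3LYP-D3(BJ)/def2-SVP misses the one at ωB97M-V/def2-TZVP by 2.4 kcal/mol; the sum with the median, 12.1 kcal/mol, is 0.4 kcal/mol off, within the allowance. This step is itself among the 143 steps counted.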